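What comes to mind at a first sight of these two structures, `COC(=O)c1ccc(-c2ccc[c:7]([N:5]=[N+:4]=[N-:6])[n:9]2)cc1>>COC(=O)c1ccc(-c2ccc[c:7]3[n:5][n:4][n:6][n:9]23)cc1`? As drawn, from left to right, this step is an azide-tetrazole ring closure. The forecaster reasoned that N9 would spend its lone pair on an attack at N6. The forecaster pictured the chain N5, N4, N6 bending as that attack went on. What can be read off the drawing is plain enough. The drawn product carries a new ring of five atoms on the pyridine ring. The one bond that forms is N9-N6.

What would such a closure cost? The forecaster assumed that the lowest reactant minimum would hold the azide chain turned away from N9. Part of the barrier should then be the price of rotating into position. The intrinsic cost of the cyclization would come on top of that. The aryl group on the carbon next to N9 carries an ester at its para position. That ester should drain some density from N9 by conjugation, and the weaker nucleophile should then face a greater barrier. The forecaster argued that an electron-poor C7 would keep N6 receptive. The forecaster concluded that these effects would settle at one figure for the barrier.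

Where on the path should the saddle point lie? The forecaster reasoned that a step close to thermoneutral or mildly downhill would put the transition state near the middle. The new bond should then be only partly made at that point, with a distance to match.

Each of these claims needs testing, and an energy means nothing until its terms are fixed. Those terms are these: what follows is electronic energy at ωB97M-V/def2-TZVP on geometries from B3LYP-D3(BJ)/def2-SVP in the gas phase wherever nothing else is named, with each barrier counted from the reactant at its lowest located minimum. Is there anything between the two ends to worry about? The path has a single stage. How high, then, is the climb? The calculation gives a 19.9 kcal/mol barrier in electronic energy above the reactant at its lowest located minimum at ωB97M-V/def2-TZVP//B3LYP-D3(BJ)/def2-SVP in the gas phase. The blind forecast of 22.0 kcal/mol for the barrier in electronic energy above the reactant at its lowest located minimum at ωB97M-V/def2-TZVP//B3LYP-D3(BJ)/def2-SVP in the gas phase lies 2.1 kcal/mol over the calculated value. And what separates the two ends of the step? Here the answer is a reaction energy in electronic energy between the separate, relaxed molecules of the two sides at ωB97M-V/def2-TZVP//B3LYP-D3(BJ)/def2-SVP in the gas phase that comes to -2.5 kcal/mol.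

Next comes the distance across the closing gap. The optimised structure shows an N9-N6 distance of 1.97 Å at the transition state. The forecast of 2.05 Å for N9-N6 is 0.08 Å longer than the calculated value and counts as a hit. The closed ring, for comparison, has an N9-N6 distance of 1.36 Å at the product end of the path.

A distance alone leaves open how far the bonding has come, and that question needs bond orders and charges. Bond orders are Wiberg bond orders in the IAO basis and charges are IAO charges, at B3LYP-D3(BJ)/def2-SVP. The three bonds in question stand at a bond order of 0.47 for N9-N6 at the transition state, a bond order of 1.18 for C7-N5 and a bond order of 2.06 for N4-N6. For the ring nitrogen, the charges are -0.33 e on N9 at the reactant end of the path and -0.19 e on N9 at the transition state. For its partner at the azide end, the pair is -0.13 e on N6 at the reactant end of the path and -0.09 e on N6 at the transition state. What share of the new bond exists at the saddle point? N9-N6 has made 39% of its change in bond order. The blind forecast that the transition state would be central does not hold: this is an early transition state.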